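Notes for later, groups first, straight off the drawing: `CC(=O)[N-:3][N+:8](C)=[CH2:2].COC(=O)O[CH:6]=[CH2:9]>>COC(=O)O[C@H:6]1[CH2:2][N:8](C)[N:3](C(C)=O)[CH2:9]1`. As drawn, from left to right, this step is a 1,3-dipolar cycloaddition of an azomethine imine to an alkene.

Take the azomethine imine, `CC(=O)[N-:3][N+:8](C)=[CH2:2]`. Its reacting chain runs C2, N8, N3. C2 is a bare methylene end, carrying two hydrogens and double-bonded to N8. N8 holds the formal positive charge and a methyl group, and it stays in the middle of the chain, taking no new bond. N3 holds the formal negative charge and an acetyl group, and a single bond joins it to N8. The two ends of the chain are therefore a methylene carbon on one side and an acylated nitrogen on the other.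

Now the alkene, `COC(=O)O[CH:6]=[CH2:9]`. C6 carries one hydrogen and the oxygen of the methyl carbonate group. C9 is a methylene end with two hydrogens. These two carbons share the double bond, and the carbonate group stays attached to C6 throughout the drawing.

The pairing as drawn: C2-C6 forms, joining the methylene end of the azomethine imine to the oxygen-bearing alkene carbon. N3-C9 forms, joining the acylated nitrogen to the methylene end of the alkene. C2-N8 drops to a single bond, and C6-C9 drops to a single bond. The transition state of this step is the exo one.

What is new in the product, `COC(=O)O[C@H:6]1[CH2:2][N:8](C)[N:3](C(C)=O)[CH2:9]1`, is a neutral, saturated five-membered ring holding both nitrogens side by side, and C6, still bearing the carbonate oxygen, is now a stereocentre.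

Gas phase, electronic energies, barriers from the separated molecules; the geometries come from B3LYP-D3(BJ)/def2-SVP. -0.2 kcal/mol: by so much this step's barrier moves from M06-2X/def2-TZVP, 13.1 kcal/mol, to ωB97M-V/def2-TZVP, 12.9 kcal/mol. In its class, 95 steps computed alike, the same change comes to -0.2 kcal/mol in the median and to between -0.7 kcal/mol and +0.1 kcal/mol in eight of ten: this step lies inside that span. The class's median move, -0.2 kcal/mol, is small: what counts on a next step of this class computed alike is the allowance: the barrier at M06-2X/def2-TZVP with the median added came within 0.5 kcal/mol of the barrier at ωB97M-V/def2-TZVP in eight of ten or more of these steps. On this step itself 13.1 kcal/mol with the median added gives 12.9 kcal/mol, 0.0 kcal/mol from the 12.9 kcal/mol at ωB97M-V/def2-TZVP: within that allowance; taken as it is, the barrier at M06-2X/def2-TZVP misses that at ωB97M-V/def2-TZVP by 0.2 kcal/mol; this step is itself among the 95 steps counted.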